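`C[C-:3]=[N+:5]=[CH:4][N:2]=[C:8](C)C`

One bond has to be made: C8-C3 forms. No bond is broken outright. The starting structure `C[C-:3]=[N+:5]=[CH:4][N:2]=[C:8](C)C` is an open chain. In it the carbon C3 carries a methyl group and a formal negative charge, and its neighbour N5 carries a formal positive charge. N5 is joined to the carbon C4, C4 to the nitrogen N2, and N2 to C8, which bears two methyl groups. C3 and C8 are thus the two ends of a chain of five atoms, and joining them gives the ring of `C[C:3]1=[N:5][CH:4]=[N:2][C:8]1(C)C`, in which neither formal charge remains. In the drawn structures C8-N2 drops to a single bond, C4-N2 rises to a double bond, and C4-N5 drops to a single bond. At the saddle point the reacting atoms form a ring of five atoms.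

How high is the barrier to this closure, and how much does the number move when the same stationary points are evaluated at other levels? An energy needs its convention: the level is B3LYP-D3(BJ)/def2-SVP in the gas phase and the energies are given in electronic energy, unless something else is named; a barrier is counted from the minimum at the reactant end of the path. The saddle point and the minima on both sides of it were optimised at that level, and every other level enters as a single point on those structures. For the closure of the ring, with the saddle point and the minima on both sides kept as optimised at B3LYP-D3(BJ)/def2-SVP, the barrier in electronic energy above the minimum at the reactant end of the path in the gas phase comes to 11.2 kcal/mol at B3LYP-D3(BJ)/def2-SVP, 12.6 kcal/mol at B3LYP/def2-SVP, 12.0 kcal/mol at M06-2X/def2-TZVP and 9.3 kcal/mol at ωB97M-V/def2-TZVP.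

What energy separates the open chain from the ring? The geometry's own level gives a reaction energy in electronic energy between the minima at the two ends of the path at B3LYP-D3(BJ)/def2-SVP in the gas phase that comes to -46.4 kcal/mol. With the dispersion term left out, the calculation gives a reaction energy in electronic energy between the minima at the two ends of the path at B3LYP/def2-SVP//B3LYP-D3(BJ)/def2-SVP in the gas phase that comes to -44.5 kcal/mol. Next in the series comes a reaction energy in electronic energy between the minima at the two ends of the path at M06-2X/def2-TZVP//B3LYP-D3(BJ)/def2-SVP in the gas phase that comes to -53.4 kcal/mol. The remaining level gives a reaction energy in electronic energy between the minima at the two ends of the path at ωB97M-V/def2-TZVP//B3LYP-D3(BJ)/def2-SVP in the gas phase that comes to -57.8 kcal/mol.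

Now the shifts of the barrier against the geometry's own level, in the same order. According to the calculation, at B3LYP-D3(BJ)/def2-SVP, in electronic energy, the D3(BJ) dispersion term lowers the barrier, counted from the minimum at the reactant end of the path, by 1.4 kcal/mol. For the next level, in electronic energy in the gas phase, the change from B3LYP-D3(BJ)/def2-SVP to M06-2X/def2-TZVP//B3LYP-D3(BJ)/def2-SVP moves the barrier, counted from the minimum at the reactant end of the path, by 0.8 kcal/mol, which counts as about the same. For the remaining level, in electronic energy in the gas phase, the change from B3LYP-D3(BJ)/def2-SVP to ωB97M-V/def2-TZVP//B3LYP-D3(BJ)/def2-SVP lowers the barrier, counted from the minimum at the reactant end of the path, by 1.9 kcal/mol.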